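How far can the median of a class stand in for one of its members? Keep that question in mind while you look at a single case with me.

Start with the drawings. The reactant is `C/[N:1]=[N+:4](/[O-:3])[C:5](C)=O`, the product `C/[N:1]=[N:4]/[O:3][C:5](C)=O`. What do you see on N4? In the reactant it carries a formal positive charge and three neighbours: N1, the negatively charged oxygen O3, and the acyl carbon C5. In the product N4 is neutral, and C5 now sits on O3. So the acetyl group has moved from nitrogen to the oxygen next door. Written out in bonds: C5-O3 forms, and C5-N4 breaks. How many atoms take part in the ring at the saddle point? Three: C5, N4 and O3, with the migrating carbon held between its old partner and its new one. The formal charges of the reactant are gone in the product.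

Now you need an energy, and an energy needs a convention. Here it is: what follows is electronic energy at ωB97M-V/def2-TZVP on geometries from B3LYP-D3(BJ)/def2-SVP in the gas phase wherever nothing else is named, with each barrier counted from the minimum at the reactant end of the path. How high is the climb for this acyl shift? The calculation finds a 19.2 kcal/mol barrier in electronic energy above the minimum at the reactant end of the path at ωB97M-V/def2-TZVP//B3LYP-D3(BJ)/def2-SVP in the gas phase. And where does the path end? It ends with a reaction energy of -24.0 kcal/mol in electronic energy between the minima at the two ends of the path at ωB97M-V/def2-TZVP//B3LYP-D3(BJ)/def2-SVP in the gas phase. As for the place of the saddle point on the path, the transition state is early.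

Put that number aside for a moment and ask what you had to go on before it existed. You had a collection of related reactions. What makes them one class, and how many are they?

The class is defined by the bonds that form, break and change their bond order (C5-O3 forms, C5-N4 breaks, and O3-N4 and N4-N1 change their bond order), by one reactant molecule and by the RGD1 data set, computed anew at B3LYP-D3(BJ)/def2-SVP; nothing else is shared by rule. The numbers of the class are counted over the 47 reactions of this class from the RGD1 data set that we have computed anew, each with a path of our own that joins its two ends.

What does this collection say about barriers? Its middle value is a median barrier of the class of 27.2 kcal/mol in electronic energy above the minimum at the reactant end of the path. The spread around it is marked at one end by a 10th-percentile barrier of the class of 18.2 kcal/mol. At the other end stands a 90th-percentile barrier of the class of 35.3 kcal/mol. That median is not this reaction's barrier. How did the card do on our case? Here the class card's estimate of 27.5 kcal/mol for the barrier in electronic energy above the minimum at the reactant end of the path at ωB97M-V/def2-TZVP//B3LYP-D3(BJ)/def2-SVP in the gas phase, made without this reaction, came out 8.3 kcal/mol too high. And how does the card perform over its own collection? The count yields a mean absolute error of 8.0 kcal/mol for the card's own estimate of the barrier in electronic energy (the median of the other members), each member left out in turn.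

The same test can be made on geometry. For the breaking bond the class shows a median C5-N4 length of 1.59 Å at the transition states of the class, between a 10th-percentile C5-N4 length of 1.53 Å and a 90th-percentile C5-N4 length of 1.99 Å. What did the card say for our two bonds? For the new bond, the class card's estimate of 1.71 Å for C5-O3 at the transition state, made without this reaction, came out 0.10 Å too short. For the old one, the class card's estimate of 1.59 Å for C5-N4 at the transition state, made without this reaction, came out 0.15 Å too short. The optimised saddle point of this reaction itself has lengths of 1.81 Å for C5-O3 and 1.74 Å for C5-N4 at the transition state.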